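`c1ccc(O[C:1]([CH:9]=[C:3]=[O:7])=[O:8])cc1.C[C:10](C(F)F)=[O:6]`

I start with the drawings. Both members carry a ketene end, with C3 double-bonded to O7 and to C9. C9 is joined to C1, and C1 carries O8 as a carbonyl oxygen. The second molecule is the same ketone in both, `C[C:10](=[O:6])C(F)F`, with O6 on C10, and C10 bears a methyl group and a difluoromethyl group. What forms? O8-C10 forms and C3-O6 forms. The product as drawn has a six-membered ring. The one change is the group on C1: phenoxy in one member, phenyl in the other. C1 gets no new partner. It stands next to O8, which takes up the new bond to C10, and next to C9.

Before any number, I take the forecaster's line. The forecaster reasoned that the approach of O6 to C3 would govern the barrier. It argued that the phenoxy oxygen would push lone-pair density into the carbonyl at C1. It expected C3 to be a weaker acceptor in that member. It reasoned that the phenyl ring on C1 would donate no lone pair and that O6 would approach C3 more favourably. It concluded that the phenyl member would have the lower barrier. It also guessed a size for the gap.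

Barriers are counted from the separated molecules; unless something else is named they are given in electronic energy, in the gas phase, at ωB97M-V/def2-TZVP//B3LYP-D3(BJ)/def2-SVP. On the direction of the effect, the blind forecast that the phenyl member would have the lower barrier holds: the barrier in electronic energy above the separated molecules at ωB97M-V/def2-TZVP//B3LYP-D3(BJ)/def2-SVP in the gas phase for the phenoxy member, 5.3 kcal/mol, is higher than that for the phenyl member, 3.2 kcal/mol. The blind forecast of 2.0 kcal/mol for the gap by which the phenyl member would lie below the other, both barriers taken in electronic energy above the separated molecules at ωB97M-V/def2-TZVP//B3LYP-D3(BJ)/def2-SVP in the gas phase, came out 0.1 kcal/mol too small, which counts as a hit. From one member to the other, the barrier in electronic energy above the separated molecules at ωB97M-V/def2-TZVP//B3LYP-D3(BJ)/def2-SVP in the gas phase of the phenyl member lies 2.1 kcal/mol below that of the phenoxy member.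

Now the two transition states, one bond at a time. The bond orders are of Wiberg's kind, in the IAO basis, at B3LYP-D3(BJ)/def2-SVP. I take O8-C10 now, the new bond at the atom next to C1. O8-C10 at the transition state of the phenyl member, 2.17 Å, is longer than that bond at the transition state of the phenoxy member, 2.07 Å. Then C3-O6, with C3 two bonds along from C1. C3-O6 at the transition state of the phenyl member, 2.09 Å, is longer than that bond at the transition state of the phenoxy member, 1.90 Å. Within the phenyl member, C3-O6 and O8-C10 are about equally far along at the transition state of the phenyl member. I place both on the path now: the transition state is early in both members. How evenly do the two bonds change? The synchronicity at the transition state of the phenoxy member, 0.83, is smaller than that at the transition state of the phenyl member, 0.89. Where does each step end? The reaction energy in electronic energy between the separate, relaxed molecules of the two sides at ωB97M-V/def2-TZVP//B3LYP-D3(BJ)/def2-SVP in the gas phase for the phenoxy member, -18.8 kcal/mol, is higher than that for the phenyl member, -30.9 kcal/mol.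

I go back to the forming bonds. How much of their change have they made? The mean share of their change in bond order that the two forming bonds have made at the transition state of the phenoxy member, 29%, is larger than that at the transition state of the phenyl member, 18%. Does that share go with the barrier in this pair?

In this pair the lower barrier in electronic energy above the separated molecules at ωB97M-V/def2-TZVP//B3LYP-D3(BJ)/def2-SVP in the gas phase goes with the smaller mean share of their change in bond order that the two forming bonds have made at the transition state.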